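`O=c1o[c:2](C(F)(F)F)[cH:9][cH:3][cH:8]1.C[C:5]#[CH:4]>>C[C:5]1=[CH:4][C@H:8]2C(=O)O[C@:2]1(C(F)(F)F)[CH:9]=[CH:3]2`

`O=c1o[c:2](C(F)(F)F)[cH:9][cH:3][cH:8]1.FC(F)(F)[C:5]#[CH:4]>>O=C1O[C@@:2]2(C(F)(F)F)[CH:9]=[CH:3][C@@H:8]1[CH:4]=[C:5]2C(F)(F)F`

One class holds both reactions shown: taken from left to right as drawn, either one is a Diels-Alder reaction of a 2-pyrone with an alkyne.

The methyl member and the trifluoromethyl member both start from one and the same pyrone, whose ring runs from the carbonyl carbon through the ring oxygen to C2, which bears a trifluoromethyl group, and on through C9, C3 and C8 back to the carbonyl carbon. Its partner on the left-hand side is a terminal alkyne, with C4 as the end that bears hydrogen and C5 as the substituted end. The right-hand side of each reaction holds one molecule, a bridged bicyclic lactone. In both members this molecule has two bonds that the left-hand side lacks, C8-C4 and C2-C5, and no bond between two atoms is gone. Within the former pyrone ring, C8-C3 and C9-C2 each drops to a single bond, and C3-C9 rises to a double bond. C4-C5, a triple bond on the left-hand side, is a double bond on the right-hand side. One group distinguishes the two members: the methyl member has a methyl group on C5, and the trifluoromethyl member has a trifluoromethyl group there. On each side of the reaction that group stands directly on C5, an atom whose bonds change. On the right-hand side C5 is bonded to C2, which puts the varied group next to C2, the other end of the new bond.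

Structures are not part of the comparison: reactants and products are those of B3LYP-D3(BJ)/def2-SVP, and so are the harmonic frequencies; the reaction energies compared come from the single level B3LYP-D3(BJ)/def2-SVP, for the gas phase; for both members the reaction energy is taken between the separate, relaxed molecules of the two sides, right-hand side less left-hand side; lower means more negative or less positive, and a lower member is named only where the two differ by more than 1.0 kcal/mol; a molecule's zero-point-corrected energy takes in, beside the electronic energy, the energy that its harmonic vibrations keep at absolute zero.

In electronic energy the reaction energy of the methyl member is -37.8 kcal/mol and that of the trifluoromethyl member -41.6 kcal/mol, so that the trifluoromethyl member lies 3.8 kcal/mol lower.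

The methyl member has a reaction energy of -33.6 kcal/mol in the zero-point-corrected energy, the trifluoromethyl member one of -37.8 kcal/mol; the two differ by 4.2 kcal/mol, with the trifluoromethyl member the lower.

The difference, the trifluoromethyl member's reaction energy less the methyl member's, is itself a reaction energy: that of a formal exchange, the trifluoromethyl member's reaction run forwards and the methyl member's run backwards.

On going from electronic energy to the zero-point-corrected energy the reaction energy of the methyl member shifts by +4.2 kcal/mol, the one of the trifluoromethyl member by +3.8 kcal/mol; the difference between the two changes by 0.4 kcal/mol, from -3.8 kcal/mol to -4.2 kcal/mol.

Within the class (533 counted pairs from 315 reactions), by size, reaction energies shift by 4.2 kcal/mol in the median and differences change by 0.2 kcal/mol; eight in ten differences change by no more than 0.6 kcal/mol; of 414 pairs with a lower member in electronic energy, that member is still the lower in the zero-point-corrected energy in 393, the other one in none, and the call is too close in 21; this pair is part of that count.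

If a further pair from the class is to be judged, no correction is applied: the difference in electronic energy is taken over in the zero-point-corrected energy, and eight times out of ten that misses by 0.6 kcal/mol or less; in 393 of the 414 ranked pairs the lower member stays the same; single reaction energies are shifted at least twice as much, 4.2 kcal/mol against 0.2 kcal/mol in the median; the accuracy of the harmonic treatment is not what these counts test.

Carried over unchanged, this pair's difference would be off by 0.4 kcal/mol, within the 0.6 kcal/mol allowed; and the trifluoromethyl member keeps the lower reaction energy from electronic energy to the zero-point-corrected energy.

How often such an estimate holds was counted on some computed cases of the class; for further cases it may hold less often.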